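`c1(NS(CCC)(=O)=O)ccc(c([c:9]1)N(C[CH:1]=[CH2:2])C(=O)c1c(onc1)C)C`

Two bonds have to be named in this drawing, C2-C9 and C2-C1: `c1(NS(CCC)(=O)=O)ccc(c([c:9]1)N(C[CH:1]=[CH2:2])C(=O)c1c(onc1)C)C>>C(=O)(N1C[CH:1][CH2:2][c:9]2c1c(C)ccc2NS(=O)(CCC)=O)c1cnoc1C`. C2-C9 forms. C2-C1 becomes single. As drawn, no bond breaks. In the product the unpaired electron sits on C1.

The change drawn is a closure of a six-membered ring by an aryl radical at an allyl group.

Which groups sit next to the reacting atoms? C9 is the open ring carbon of the reactant, the radical centre. Both ring neighbours of C9 carry a nitrogen. One is the sulfonamide nitrogen with its propyl chain. The other is the amide nitrogen, and the next ring carbon along bears a methyl group. That amide nitrogen holds the allyl group through its methylene carbon, which is joined to C1, and C1 is joined to the terminal carbon C2. The amide carbonyl carries a methylisoxazole ring. C2-C9 closes the new ring, and in the product C1 is a member of that ring.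

How long is the alkene bond to begin with? The terminal double bond shows C2-C1 at 1.32 Å at the path's reactant end. How far apart are C2 and C9 at the saddle point, and how long is C2-C1 there? The optimised structure has a C2-C9 length of 2.35 Å in the transition state and C2-C1 at 1.34 Å in the transition state. And in the closed ring? The new framework carries C2-C9 of length 1.51 Å in the path's last minimum and C2-C1 at 1.49 Å at the path's product end.

How large is the barrier, and where does the step finish? For the energies, numbers mean gas-phase electronic energy, measured from the path's first minimum. The energies and coordinates were produced by OrbMol v2 (a neural network potential). The calculation puts this step at a 3.4 kcal/mol barrier. Next comes a reaction energy of -40.4 kcal/mol between the two end minima. One initial conformer underlies the barrier. The potential was fitted to ωB97M-V in def2-TZVPD.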